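Look at the groups on the reacting atoms as drawn in this step: `CC(C)(C)[C:3](=[O:2])[Si:6](C)(C)C>>CC(C)(C)[C:3][O:2][Si:6](C)(C)C`. The step drawn here, read from left to right, is a 1,2-shift of silicon from carbon to oxygen in an acylsilane.

What do you find on the left? You have one neutral molecule, `CC(C)(C)[C:3](=[O:2])[Si:6](C)(C)C`, built around a carbonyl group. Its carbon, C3, carries a tert-butyl group and is bonded directly to silicon, Si6. What does that silicon bear? Three methyl groups, and you can call the whole unit a trimethylsilyl group. The oxygen, O2, is a terminal atom, joined to C3 by a double bond and to nothing else. Notice that Si6 and O2 both stand on C3 and share no bond with each other.

And on the right? You again have one neutral molecule, an isomer of the first: `CC(C)(C)[C:3][O:2][Si:6](C)(C)C`. This one is a carbene. Count the bonds at C3 and you reach two, with no hydrogen on that atom, which leaves it a pair of nonbonding electrons. The trimethylsilyl group stands on oxygen here.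

Which bonds change between the two sides? Si6-O2 forms, a new bond. Si6-C3 breaks. C3-O2 drops to a single bond. O2 is no longer terminal: it links C3 and Si6 through two single bonds.

Everything here is at B3LYP-D3(BJ)/def2-SVP in the gas phase, the geometries and harmonic frequencies too; for both reaction energies the reactant side's energy is taken off the product side's: a difference between the reactant and the product, each at its lowest located minimum; the class is one in which one molecule becomes another; each species counts as an ideal gas at 1 atm, 298.15 K. This step has an electronic reaction energy of 30.4 kcal/mol; in free energy it stands at 28.1 kcal/mol: a correction of -2.3 kcal/mol. By itself the entropy term is -1.4 kcal/mol: no molecule is gained or lost, so little free motion is traded for vibration or back; the remaining -0.9 kcal/mol of the correction comes from zero-point energy and thermal enthalpy. Leaving the class aside and counting all 14,077 computed steps in which one molecule becomes another, none larger than 26 non-hydrogen atoms, the corrections have their median at 0.0 kcal/mol; -1.7 kcal/mol to +2.8 kcal/mol holds four in five; a step of an unknown class can go by its electronic reaction energy alone, give or take 2.8 kcal/mol. Counting this class alone, 105 steps give a median correction of -0.8 kcal/mol, four in five between -1.5 kcal/mol and -0.1 kcal/mol; the step told here stands under that range. The class's rule gives a further step's reaction energy in free energy as its electronic reaction energy less 0.8 kcal/mol, give or take 0.7 kcal/mol, as far as that range reaches from the median; the two margins come from how far the corrections scatter; the error of the level itself is in neither. This step by the coarser rule: 30.4 kcal/mol unchanged, against 28.1 kcal/mol from the calculation, a gap of 2.3 kcal/mol, inside that rule's margin of 2.8 kcal/mol. With the class known, 30.4 kcal/mol less 0.8 kcal/mol comes to 29.6 kcal/mol, which leaves 1.5 kcal/mol to the computed 28.1 kcal/mol, outside the class's margin of 0.7 kcal/mol; the nearer estimate is the class's.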